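As drawn, the reacting atoms carry different groups. The ring of `COc1ccc(-[c:7]2[n:11][n:5][cH:10][n:4][n:9]2)cc1` has six atoms, four of them nitrogen. Of its two carbons, C7 carries the methoxyphenyl group and C10 carries only a hydrogen. In `[CH:6]#[C:3]C`, C3 carries the methyl group and C6 is the terminal carbon with its hydrogen. The step as drawn is `COc1ccc(-[c:7]2[n:11][n:5][cH:10][n:4][n:9]2)cc1.C[C:3]#[CH:6]>>COc1ccc([C@@:7]23[N:11]=[N:5][C@@H:10]([N:4]=[N:9]2)[CH:6]=[C:3]3C)cc1`. The step drawn here, read from left to right, is a Diels-Alder reaction of an azine with an alkyne. Two bonds form, C7-C3 and C10-C6. N11-N5 and N9-N4 are drawn as double bonds in the product, and C3-C6 drops from a triple to a double bond.

One would expect the filled orbital of the alkyne to feed the empty orbital of the ring, with C7 and C10 as the electrophilic sites. The forecaster reasoned that the methoxyphenyl group would push electron density into the ring and leave C7 less electrophilic than C10. The forecaster argued that the methyl group on C3 would give the terminal C6 the larger share of the filled orbital. So the forecaster expected C10-C6 to change before C7-C3. The forecaster reasoned that the pull of a strongly exothermic reaction would keep the transition state from being late. The forecaster judged that a simple alkyne and the donor aryl group would keep it from being very early. So the forecaster expected a central transition state. The forecaster also expected a definite barrier height for a simple alkyne meeting a ring with one aryl group. The forecaster expected a single stage, with one transition state and no intermediate.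

Now the calculation. Unless something else is named, an energy here is an electronic energy at B3LYP-D3(BJ)/def2-SVP in the gas phase and a barrier is counted from the complex of the two partners. The bond orders are of Wiberg's kind, in the IAO basis. For C7-C3 and C10-C6, 25% into the stretch of the path in which the bonds change, the electronic energy at B3LYP-D3(BJ)/def2-SVP in the gas phase stands at 17.9 kcal/mol above the complex of the two partners; C7-C3 is 2.56 Å long (bond order 0.12), C10-C6 is 2.18 Å long (0.23).

Where on the path does the transition state lie? The transition state is reached at 38% of the stretch of the path in which the bonds change. Concerning its place, the blind forecast that the transition state would be central does not hold: early or late is judged here by the bond orders: on average the two forming bonds have come 32% of their way at the transition state (early under 40%, late over 60%), which makes it early; the place on the way, in per cent of the stretch, is a second measure.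

How high is that point? The height comes out as a barrier of 23.5 kcal/mol above the complex of the two partners, in electronic energy at ωB97M-V/def2-TZVP//B3LYP-D3(BJ)/def2-SVP in the gas phase. The path's own figure is a barrier of 20.5 kcal/mol above the complex of the two partners, in electronic energy at B3LYP-D3(BJ)/def2-SVP in the gas phase. The blind forecast of 22.0 kcal/mol for the barrier in electronic energy above the complex of the two partners at B3LYP-D3(BJ)/def2-SVP in the gas phase proved 1.5 kcal/mol too high, which counts as a hit.

Do C7-C3 and C10-C6 change together or one after the other? The blind forecast that C10-C6 would change before C7-C3 along the path holds: along the path C7-C3 lags behind C10-C6. C10-C6 is half changed at 43% of the stretch of the path in which the bonds change, and C7-C3 is half changed at 63% of that stretch. For the overall form of the path, the blind forecast that the path would run in one stage holds: along the path the bonds change in one stage.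

Back at the same two bonds, C7-C3 and C10-C6, 96% into the stretch of the path in which the bonds change, the electronic energy at B3LYP-D3(BJ)/def2-SVP in the gas phase stands at 20.4 kcal/mol below the complex of the two partners; C7-C3 is 1.66 Å long (bond order 0.89), C10-C6 is 1.52 Å long (0.99). The point at 96% of that stretch is not the path's end: its energy stands 6.7 kcal/mol above the minimum at the product end of the path. The calculation gives a reaction energy of -27.1 kcal/mol between the minima at the two ends of the path, in electronic energy at B3LYP-D3(BJ)/def2-SVP in the gas phase.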